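Start with what you can read off the drawing, above all the groups on and next to the reacting atoms: `C[Si](C)(C)[C@H:6]1[CH:9]=[CH:2][O:4]1>>C[Si](C)(C)/[CH:6]=[CH:9]/[CH:2]=[O:4]`.

As drawn, from left to right, this step is a four-electron ring opening of a 2H-oxete.

What makes up the ring on the left? Four atoms, joined in the order O4, C2, C9, C6 and back to O4. The oxygen O4 has two single bonds, one to C2 and one to C6. What sits on C6? A trimethylsilyl group, attached through its silicon atom, and one hydrogen, besides the two ring bonds to O4 and C9. C6 is the one stereocentre of the molecule as drawn. And on the other two carbons? C2 and C9 each bear one hydrogen and nothing else, and they share the one carbon-carbon double bond of the ring. So the silyl group stands on the ring carbon that is bonded to oxygen, and its neighbour C9 is a carbon of the double bond.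

Now, which bonds change? One bond breaks, and that is O4-C6. No bond forms between atoms that were unbonded on the left. The other three changes are changes of order. O4-C2 rises to a double bond. C9-C6 rises to a double bond. C2-C9 drops to a single bond.

What is new on the right? The ring has opened to a chain. C2 now ends that chain as an aldehyde carbon, and O4 is its carbonyl oxygen. C6 now carries the trimethylsilyl group on a carbon-carbon double bond, drawn trans, and it is no longer a stereocentre.

Counted from the reactant at its lowest located minimum; in this class one molecule passes through the saddle point; all at B3LYP-D3(BJ)/def2-SVP in the gas phase, the geometries and harmonic frequencies too.

Added here is the change in zero-point energy, the energy that a molecule's vibrations keep even at absolute zero.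

In electronic energy 25.4 kcal/mol, with zero-point energy 23.8 kcal/mol: this reaction's correction comes to -1.6 kcal/mol.

212 reactions of the class are counted: their median correction is -1.8 kcal/mol, and four of five run from -2.0 kcal/mol to -1.3 kcal/mol.

For a further reaction of the class: its electronic barrier less 1.8 kcal/mol, margin 0.5 kcal/mol: enough in at least four of five counted reactions.

Here: 23.6 kcal/mol with the median correction, 23.8 kcal/mol by the calculation: 0.2 kcal/mol apart, inside the margin.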